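Let me look at what is drawn. The step as drawn is `Cc1cc2[nH]c(=O)c(=O)n(C(=O)[C@@H](C[OH:1])NC(=O)OC(C)(C)C)c2cc1C.Cn1cc[n+:8]([C:6](C)=O)c1.CC(C)C(=O)[O-:3]>>Cc1cc2[nH]c(=O)c(=O)n(C(=O)[C@@H](C[O:1][C:6](C)=O)NC(=O)OC(C)(C)C)c2cc1C.CC(C)C(=O)[OH:3].Cn1cc[n:8]c1`.

I read the left side piece by piece. The substrate has a fused ring system with two methyl groups on its benzene ring. A ring nitrogen bears an acyl chain, and that chain ends in a hydroxyl, O1-H1. The acetyl methylimidazolium has its acetyl carbon C6 on ring nitrogen N8, and N8 carries the formal positive charge. The isobutyrate carries the formal negative charge on O3.

Now the right side. O1 bears the acetyl group. O3 bears the former H1. The methylimidazole ring is neutral, and so are the other two products. I commit to that reading: O1-C6 forms and H1-O3 forms. C6-N8 breaks and O1-H1 breaks.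

The step is an acyl transfer from an acyl imidazolium ion to an alcohol, with a carboxylate taking the proton.

The forecaster was shown the structures, the changing bonds, the method and what was asked, and no number. The forecaster reasoned that the cationic leaving group would make the acetyl carbon very reactive. It reasoned that the carboxylate and the cation would be tightly bound in the gas phase. It thought this attraction would pay for much of the charge neutralisation in advance. The forecaster thought the bare carboxylate would be a strong base and would polarise the alcohol strongly. It judged that little reorganisation would be needed. The forecaster concluded that these effects would offset each other in part, and it guessed one figure for the barrier.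

The forecaster expected addition at C6 to run ahead of expulsion of the ring nitrogen. It expected C6-N8 to be stretched beyond its starting length at the transition state. It thought the bond would be partly broken but not gone, since O1 would have to deliver electron density to C6.

The forecaster also expected a late proton transfer. It reasoned that alkoxide character on O1 would drive the attack. It reasoned too that the carboxylate would pull strongly in the gas phase.

Now I turn to the calculation. Counting starts at the reactant-side minimum, with gas-phase electronic energy; at the reactant end the molecules lie together as a single complex. The source of both geometries and energies is OrbMol v2, which is a neural network potential. The potential was fitted to ωB97M-V/def2-TZVPD. Electronic energies were corrected by a small network taught on similar steps at the potential's target DFT level.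

What is the balance of the step? I note an energy of reaction of -13.3 kcal/mol between the path's two minima, where the products remain together as one complex.

How high is the step? The calculation arrives at a barrier that comes to 5.3 kcal/mol. The blind guess of 12.0 kcal/mol for the barrier came out 6.7 kcal/mol too high. A single arrangement and conformer of the partners was followed, and a lower one may exist.

Next I look at the saddle point itself. Bond orders are of Wiberg's kind, computed with GFN2-xTB. For the new bond to the acetyl carbon, I read O1-C6 measuring 2.03 Å at the saddle and an O1-C6 bond order of 0.30. The product has O1-C6 at 1.38 Å at the path's end.

The proton comes next. The reactant has O1-H1 measuring 1.03 Å at the path's start. The transition state has O1-H1 at 1.46 Å at the saddle point and an O1-H1 bond order of 0.18.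

I turn to the oxygen that takes H1. The product has H1-O3 of length 0.98 Å at the end of the path. The transition state has an H1-O3 bond order of 0.65 at the saddle and H1-O3 measuring 1.06 Å in the transition structure. The forecast of 1.12 Å for H1-O3 was 0.06 Å too long.

One bond remains, the link to the ring nitrogen. The reactant has C6-N8 measuring 1.46 Å at the path's start. The transition state has a C6-N8 bond order of 0.84 at the saddle point and C6-N8 measuring 1.51 Å at the transition state. The guess of 1.75 Å for C6-N8 came out 0.24 Å too long. Electronic energies include no zero-point energy, and a hydrogen moves in this step. The path ends with the imidazole off the carbon, and a shallow adduct in between cannot be ruled out at the reference level.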